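At the reactant end of the path two separate molecules lie side by side in a complex. One is `C[N-:4][N+:8]#[C:5]C(F)(F)F`, a chain in which a methyl-bearing nitrogen N4 with a formal negative charge is bonded to N8, which carries the formal positive charge and is drawn with a triple bond to C5; C5 holds a trifluoromethyl group. The other is the alkyne `FC(F)(F)[C:9]#[CH:3]`, whose triple bond joins C9, the carbon with the trifluoromethyl group, to C3, the carbon with the hydrogen. The product `C[n:4]1[n:8][c:5](C(F)(F)F)[c:9](C(F)(F)F)[cH:3]1` is a ring of five atoms in which N4, N8, C5, C9 and C3 are all members, and the two trifluoromethyl groups stand on the neighbouring carbons C5 and C9.

Comparing the drawings gives the list of changes. C5-C9 forms and N4-C3 forms, and these two new bonds close the ring. The triple bond C5-N8 and the triple bond C9-C3 of the drawn reactants appear in the product as ring bonds. At the transition state the reacting atoms form a ring of five atoms.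

Three questions are open. Where on the path does the transition state lie? How high is the barrier? And how do the two new bonds compare with each other at the top?

Two conventions are needed: bond orders are Wiberg bond orders in the IAO basis, and what follows is electronic energy at B3LYP-D3(BJ)/def2-SVP in the gas phase wherever nothing else is named, with each barrier counted from the complex of the two partners.

The thing to look at near the start of the stretch is the pair of gaps between the ends of the three-atom chain and the two alkyne carbons. In the computed path, 3% into the stretch of the path in which the bonds change, the electronic energy at B3LYP-D3(BJ)/def2-SVP in the gas phase stands at 4.1 kcal/mol above the complex of the two partners; C5-C9 is 2.60 Å long (bond order 0.08), N4-C3 is 2.62 Å long (0.08).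

The next thing to locate is the top of the profile. According to the calculation, the transition state lies at 21% of the stretch of the path in which the bonds change. Judged by how far the bond changes have come, the transition state is early. As for the two closing contacts, C5-C9 and N4-C3 are about equally far along at the transition state. The climb to this point is a barrier in electronic energy above the complex of the two partners at B3LYP-D3(BJ)/def2-SVP in the gas phase that comes to 5.7 kcal/mol. On the same geometries the second treatment yields a barrier in electronic energy above the complex of the two partners at ωB97M-V/def2-TZVP//B3LYP-D3(BJ)/def2-SVP in the gas phase that comes to 7.9 kcal/mol.

Does anything interrupt the way from the top to the ring? The path has a single stage.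

What remains is to look at the same two contacts and at the energy in the middle of the stretch, past the saddle point. There, 50% into the stretch of the path in which the bonds change, the electronic energy at B3LYP-D3(BJ)/def2-SVP in the gas phase stands at 8.3 kcal/mol below the complex of the two partners; C5-C9 is 2.01 Å long (bond order 0.63), N4-C3 is 2.06 Å long (0.58).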